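A forecaster working blind on this case had the structures, the bonds that change, the level and the medium in front of it, and no number of the calculation at all. It had no barrier, no length and no bond order to lean on. Whatever it said about the saddle point had to come from the drawing alone. That drawing is the reaction `CO[C@H]1[C@H](C=O)[C@@H:1]2[CH:8]=[CH:4][C@H:5]1[N:7]=[N:2]2>>CO[C@H]1[C@H](C=O)[CH:1]=[CH:8][CH:4]=[CH:5]1.[N:7]#[N:2]`.

As drawn, from left to right, this step is a retro-Diels-Alder loss of dinitrogen from the bridged adduct of an azine and an alkene or allene.

Read from the structures, C1 and C5 are the two bridgehead carbons of the bicycle, and three bridges join them. One is the pair of nitrogens N2 and N7, double-bonded to each other, with N2 on C1 and N7 on C5. Another is the alkene pair C8 and C4, with C8 on C1 and C4 on C5. The third is a pair of saturated carbons: the one bearing the formyl group is bonded to C1, and the one bearing the methoxy group is bonded to C5. On going to the products, C5-N7 and N2-C1 break, and the two nitrogens leave as a separate molecule in which N7-N2 has risen from a double to a triple bond. C1-C8 and C5-C4 rise to double bonds, while C8-C4 drops to a single bond. The carbon ring left behind, `CO[C@@H]1C=CC=C[C@H]1C=O`, keeps both substituents on its two saturated carbons.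

The forecaster reasoned that the methoxy and formyl groups would exert only small inductive effects on the reacting atoms. It reasoned that the formyl group might slightly weaken the bond on its side, and it expected N2-C1 to be marginally the longer of the two at the transition state. The forecaster judged that the fragmentation should be strongly exergonic because dinitrogen would be formed, and it concluded that the transition state should come early. It pictured both carbon-nitrogen bonds as stretched but short of complete separation. The forecaster argued that the alkene would supply an extra electron pair, and it expected a barrier below that of saturated analogues.

Now the calculation, beginning with the two bonds that must break. The optimised reactant has C5-N7 measuring 1.52 Å at the reactant end of the path and N2-C1 measuring 1.53 Å. The saddle point has C5-N7 measuring 1.79 Å at the transition state. The forecast of 2.12 Å for C5-N7 came out 0.33 Å too long. On the other side of the bicycle, the saddle point has N2-C1 measuring 1.83 Å. The forecast of 2.18 Å for N2-C1 came out 0.35 Å too long. Set side by side, C5-N7 at the transition state, 1.79 Å, is shorter than N2-C1, 1.83 Å.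

Lengths alone leave open how the electrons have moved, and a scale is needed for that: the charges are IAO charges and the bond orders are of Wiberg's kind, in the IAO basis, at B3LYP-D3(BJ)/def2-SVP. For the pair of breaking bonds, the bond order of C5-N7 at the transition state, 0.61, and that of N2-C1, 0.59, are about the same. In the carbon ring the saddle point has a bond order of 1.24 for C1-C8 at the transition state, a bond order of 1.23 for C5-C4 and a bond order of 1.60 for C8-C4. Between the departing nitrogens stands a bond order of 2.32 for N7-N2. The optimised structures place a charge of -0.08 e on C5 at the reactant end of the path and a charge of -0.09 e on C5 at the transition state. At the other bridgehead they place a charge of -0.06 e on C1 at the reactant end of the path and a charge of -0.08 e on C1 at the transition state.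

The course of the step comes next. Along the path the bonds change in one stage, and along the path N2-C1 and C5-N7 change together. C5-N7 has covered 34% of the way to its product bond order at the transition state, and N2-C1 has covered 36% of the way to its product bond order. The two breaking bonds have made 35% of their change in bond order on average. The blind forecast that the transition state would be early holds: the transition state is early.

That leaves the energies, and here energies are given in free energy (low modes after Grimme, 1 atm) at ωB97X-D/def2-TZVP//B3LYP-D3(BJ)/def2-SVP in the gas phase and a barrier is counted from the minimum at the reactant end of the path, unless something else is named. Between the two ends the step carries a reaction energy that comes to -45.6 kcal/mol in free energy (low modes after Grimme, 1 atm) between the minima at the two ends of the path at ωB97X-D/def2-TZVP//B3LYP-D3(BJ)/def2-SVP in the gas phase. On the question of the medium, the barrier, counted from the reactant at its lowest located minimum, rises by 2.4 kcal/mol on the way from the gas phase into the SMD (solvation model based on density) continuum model of acetonitrile, at B3LYP-D3(BJ)/def2-SVP, in electronic energy. For the other continuum medium, the barrier, counted from the reactant at its lowest located minimum, rises by 1.1 kcal/mol on the way from the gas phase into the SMD (solvation model based on density) continuum model of toluene, at B3LYP-D3(BJ)/def2-SVP, in electronic energy. For the height of the barrier itself, level after level on the same structures (the saddle point and the minima on both sides, from B3LYP-D3(BJ)/def2-SVP), the barrier in free energy (low modes after Grimme, 1 atm) above the minimum at the reactant end of the path in the gas phase reads 4.0 kcal/mol at B3LYP-D3(BJ)/def2-SVP, 6.6 kcal/mol at M06-2X/6-31G(d), 7.4 kcal/mol at PBE0-D3(BJ)/def2-SVP, 7.8 kcal/mol at ωB97X-D/6-311+G(d,p) and 7.7 kcal/mol at ωB97X-D/def2-TZVP. The blind forecast of 21.0 kcal/mol for the barrier in free energy (low modes after Grimme, 1 atm) above the minimum at the reactant end of the path at ωB97X-D/def2-TZVP//B3LYP-D3(BJ)/def2-SVP in the gas phase came out 13.3 kcal/mol too high.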